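In `[CH:7]#[N+:2][CH2-:5].O=C(c1ccco1)[CH:9]=[CH2:4]>>O=C(c1ccco1)[C@H:9]1[CH2:5][N:2]=[CH:7][CH2:4]1` two bonds have to be made, C7-C4 and C5-C9. No bond has to be broken outright: C4-C9 drops to a single bond and stays in place.

As drawn, from left to right, this step is a 1,3-dipolar cycloaddition of a nitrile ylide to an alkene.

Which atoms does each molecule bring? The ylide `[CH:7]#[N+:2][CH2-:5]` brings the chain C7, N2, C5. It carries a formal positive charge on N2 and a formal negative charge on C5, and its only hydrogen at C7 faces the two hydrogens of the methylene end C5 across the chain. The alkene `[CH2:4]=[CH:9]C(=O)c1ccco1` brings C4 and C9. C4 is its terminal methylene, and C9 is the carbon that bears the carbonyl group, whose other side holds a furan ring.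

Which end of the alkene meets which end of the ylide? As drawn, C7-C4 forms at the terminal methylene, and C5-C9 forms at the carbon with the carbonyl group.

What becomes of the ylide's chain? The triple bond at N2 is drawn as a double bond on the product side, and both formal charges are gone.

What stands on the product side? The product `O=C(c1ccco1)[C@@H]1CC=NC1` is one molecule, a cyclic imine: a five-membered ring with one nitrogen in it.

What is new at C9? It is now a stereocentre, drawn as one configuration, and the furyl ketone hangs from it outside the ring.

Energies, geometries and harmonic frequencies alike come from B3LYP-D3(BJ)/def2-SVP, gas phase; both reaction energies are taken between the separate, relaxed molecules of the two sides, the reactant side's energy being taken off the product side's; the class is one in which two molecules become one; each species counts as an ideal gas at 1 atm, 298.15 K.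

A correction of +18.2 kcal/mol leads from this step's reaction energy of -70.6 kcal/mol in electronic energy to -52.4 kcal/mol in free energy.

The entropy term alone comes to +13.5 kcal/mol: the product is one molecule where two moved and turned freely, and that motion is now vibration; the rest of the correction, +4.7 kcal/mol, is zero-point energy and thermal enthalpy.

Over 22,021 computed steps of every class in which two molecules become one (up to 28 non-hydrogen atoms), the correction has a median of +18.1 kcal/mol, and four in five lie between +16.1 kcal/mol and +19.7 kcal/mol; for a similar step of a class not counted here: add 18.1 kcal/mol to its electronic reaction energy; margin 2.0 kcal/mol. The margin is too narrow for some kinds of joining, though, whose correction is only about 15 kcal/mol.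

Narrowed to this class (262 counted steps) the median correction is +19.4 kcal/mol and four in five fall between +18.3 kcal/mol and +20.3 kcal/mol; this step lies under that range.

To estimate the reaction energy in free energy of a further step of this class, add 19.4 kcal/mol to its electronic reaction energy and allow 1.1 kcal/mol, as far as that range reaches from the median; the margins told here describe the correction's spread, not the reaction energy's accuracy.

For this step the coarser estimate is -52.5 kcal/mol, the computed value -52.4 kcal/mol: 0.1 kcal/mol away, inside the coarser rule's margin of 2.0 kcal/mol.

By the class's rule the estimate is -70.6 kcal/mol plus 19.4 kcal/mol, or -51.2 kcal/mol: a gap of 1.2 kcal/mol to the computed -52.4 kcal/mol, outside that rule's margin of 1.1 kcal/mol; the nearer estimate is the coarser one.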